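Student: What happens when these two molecules meet, how high is the barrier, and how far along is the transition state?

Tutor: Let me start where a forecaster started who saw only the drawn structures. The forecaster thought at once of a cycloaddition in which both new bonds would form in one transition state. The forecaster reasoned that the three-membered alkene would be an unusually willing partner, so that bending it toward the transition state should cost little. The forecaster judged that the ethyl group and the unsubstituted alkene carbons would put up little resistance. It therefore expected a low barrier, and it thought that the price of bringing two free molecules into one should make up the main share of it. On geometry, the forecaster argued that the carbon end of the three-atom unit would bind sooner than the oxygen end, so the carbon-carbon contact should be the shorter of the two. With so reactive a partner both contacts were expected to be long still, and the forecaster concluded that the transition state would be early.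

Now to the structures themselves, and then to the calculation. To fix the names, partner A is `CC[C:6]#[N+:7][O-:2]`, which bears O2, C6 and N7, and partner B is `[CH:4]1=[CH:8]C1`, which bears C4 and C8. As drawn, C6 sits between the ethyl group and N7, and N7 carries O2 at the open end. Partner B is a ring of three carbons in which C8 and C4 share the double bond. In the product C6-C8 forms and O2-C4 forms, which closes a new five-membered ring fused to the three-membered one. C6-N7 drops to a double bond, and C8-C4 drops to a single bond.

The reacting atoms O2, N7, C6, C8 and C4 form a ring of five atoms at the transition state, and the path has a single stage. On the carbon side the optimised structure has a C6-C8 distance of 2.27 Å at the transition state. For this contact, the forecast of 2.25 Å for C6-C8 is 0.02 Å shorter than the calculated value and counts as a hit. The oxygen side comes next, with an O2-C4 distance of 2.42 Å. The forecast of 2.45 Å for O2-C4 is 0.03 Å longer than the calculated value and counts as a hit.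

Distances alone do not tell how much bonding is there, and bond orders are the tool for that. A word on definitions: the charges are IAO charges and the bond orders are of Wiberg's kind, in the IAO basis, at B3LYP-D3(BJ)/def2-SVP. By that measure, C6-C8 has made 23% of its change in bond order at the transition state, and O2-C4 has made 18% of its change in bond order. For the pair, the two forming bonds have made 21% of their change in bond order on average. On the position along the path: the blind forecast that the transition state would be early holds: this is an early transition state.

What remains is your question about the height. The convention is this: what follows is free energy (harmonic, 1 atm) at ωB97M-V/def2-TZVP on geometries from B3LYP-D3(BJ)/def2-SVP in the gas phase wherever nothing else is named, with each barrier counted from the separated molecules. The product side lies at a reaction energy of -56.6 kcal/mol in free energy (harmonic, 1 atm) between the separate, relaxed molecules of the two sides at ωB97M-V/def2-TZVP//B3LYP-D3(BJ)/def2-SVP in the gas phase. For the climb to the saddle point the calculation finds a barrier of 21.8 kcal/mol in free energy (harmonic, 1 atm) above the separated molecules at ωB97M-V/def2-TZVP//B3LYP-D3(BJ)/def2-SVP in the gas phase. Set against that number, the blind forecast of 14.0 kcal/mol for the barrier in free energy (harmonic, 1 atm) above the separated molecules at ωB97M-V/def2-TZVP//B3LYP-D3(BJ)/def2-SVP in the gas phase lies 7.8 kcal/mol under the calculated value.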